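Notes on one substituent swap. Two ethers to compare: `FC(F)(F)C(F)(F)[c:6]1[cH:8][cH:1][cH:2][c:11]([O:9][CH2:12][CH:4]=[CH2:5])[cH:13]1` carries a pentafluoroethyl group, and `[CH2:5]=[CH:4][CH2:12][O:9][c:11]1[cH:2][cH:1][cH:8]c(C2CC2)c1` carries a cyclopropyl group. Both have the same allyl chain on the same ring: C11 holds O9, O9 holds C12, C12 is joined to C4, and C4 is double-bonded to C5. C2 is a ring neighbour of C11. The varied group sits on none of these atoms and next to none of them. In the first ether it stands on C6, para to C2 and meta to C11, and the second ether has its cyclopropyl group at that same ring position. No bond to either group changes in the drawing.

The step as drawn for the pentafluoroethyl member is `FC(F)(F)C(F)(F)[c:6]1[cH:8][cH:1][cH:2][c:11]([O:9][CH2:12][CH:4]=[CH2:5])[cH:13]1>>FC(F)(F)C(F)(F)[C:6]1=[CH:13][C:11](=[O:9])[C@@H:2]([CH2:5][CH:4]=[CH2:12])[CH:1]=[CH:8]1`, and the cyclopropyl member has the same labelled atoms, apart from C6 and C13, which its drawing leaves unlabelled. C2-C5 forms and O9-C12 breaks. C12-C4 rises to a double bond, C4-C5 drops to a single bond, and C11-O9 rises to a double bond. Inside the ring, C2-C11 and C2-C1 drop to single bonds, and C1-C8 rises to a double bond.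

The forecaster pictured C2 as the nucleophilic partner toward C5. It reasoned that the cyclopropyl group would raise electron density at C2 and ease bond formation. It reasoned that the pentafluoroethyl group would pull density out of the ring and make C2 less nucleophilic. The forecaster expected both effects to be weak at this remote position; it expected the two barriers to lie close together with the cyclopropyl member lower.

Energies are given in electronic energy at ωB97M-V/def2-TZVP//B3LYP-D3(BJ)/def2-SVP in the gas phase, unless something else is named, and a barrier is counted from the reactant at its lowest located minimum. On the ordering of the two barriers, the blind forecast that the cyclopropyl member would have the lower barrier holds: the barrier in electronic energy above the reactant at its lowest located minimum at ωB97M-V/def2-TZVP//B3LYP-D3(BJ)/def2-SVP in the gas phase for the pentafluoroethyl member, 41.0 kcal/mol, is higher than that for the cyclopropyl member, 39.8 kcal/mol. The blind forecast of 1.2 kcal/mol for the gap by which the cyclopropyl member would lie below the other, both barriers taken in electronic energy above the reactant at its lowest located minimum at ωB97M-V/def2-TZVP//B3LYP-D3(BJ)/def2-SVP in the gas phase, came out exactly right, which counts as a hit. Written as one difference, the barrier in electronic energy above the reactant at its lowest located minimum at ωB97M-V/def2-TZVP//B3LYP-D3(BJ)/def2-SVP in the gas phase of the pentafluoroethyl member lies 1.2 kcal/mol above that of the cyclopropyl member.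

Now the two transition states. The bond orders are of Wiberg's kind, in the IAO basis and the charges are IAO charges, at B3LYP-D3(BJ)/def2-SVP. The varied group stands para to C2. The next bond to ask about is C2-C5, then O9-C12, each with the charges on its atoms. The two members are about the same in the share of its change in bond order that C2-C5 has made, the share of its change in bond order that O9-C12 has made, the charge on C2, the charge on O9, the charge on C12 and the charge on C5, all at the transition state. Within each member, at the transition state of the pentafluoroethyl member, O9-C12 is further along than C2-C5, and at the transition state of the cyclopropyl member, O9-C12 is further along than C2-C5. For the place of the saddle point along the path, the transition state is central in both members.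

Where each step ends: the pentafluoroethyl member has a reaction energy for the pentafluoroethyl member of 12.0 kcal/mol in electronic energy between the separate, relaxed molecules of the two sides at ωB97M-V/def2-TZVP//B3LYP-D3(BJ)/def2-SVP in the gas phase. The cyclopropyl member has a reaction energy for the cyclopropyl member of 7.9 kcal/mol in electronic energy between the separate, relaxed molecules of the two sides at ωB97M-V/def2-TZVP//B3LYP-D3(BJ)/def2-SVP in the gas phase. Side by side, the reaction energy in electronic energy between the separate, relaxed molecules of the two sides at ωB97M-V/def2-TZVP//B3LYP-D3(BJ)/def2-SVP in the gas phase for the pentafluoroethyl member, 12.0 kcal/mol, is higher than that for the cyclopropyl member, 7.9 kcal/mol. One more look at the barriers: the barrier in electronic energy above the reactant at its lowest located minimum at B3LYP-D3(BJ)/def2-SVP in the gas phase for the cyclopropyl member, 34.1 kcal/mol, is lower than that for the pentafluoroethyl member, 35.2 kcal/mol.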